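The bonds to be made and broken, named by their atom labels, are read from the reaction `C[O:8][CH:2](O)[CH:4]1C[O:9]1>>C[O:8][CH:4]1C[O:9][CH:2]1O`. In this step two carbon-oxygen bonds form and two carbon-oxygen bonds break; the steps of its class, steps that start from one molecule, taken from two public data sets and computed anew, all share this pattern of bonds between the same elements. Membership goes by the changing bonds and by which of them share an atom, not by what else the molecule bears; the largest member has 9 non-hydrogen atoms. C2-O9 and C4-O8 form, while C2-O8 and C4-O9 break. The reactant is an epoxide with a side chain of one carbon, C2, attached at C4. Its three-membered ring consists of C4, O9 and a methylene carbon, and C4 carries one hydrogen besides. C2 is a carbon with four different neighbours: one hydrogen, a hydroxyl group, the methoxy oxygen O8 and the ring carbon C4. O8 links C2 to a methyl group, and O9 links C4 to the methylene carbon. Neither O8 nor O9 bears a hydrogen; the only hydroxyl group of the molecule stands on C2. At the saddle point the reacting atoms C2, O8, C4 and O9 form a ring of four atoms. The product is an oxetane: its new four-membered ring contains C2, O9, the methylene carbon and C4. C4 now bears the methoxy group and one hydrogen, and C2 bears the hydroxyl group and one hydrogen. Measured from the minimum at the reactant end of the path, the two barriers share one level, B3LYP-D3(BJ)/def2-SVP in the gas phase, which also gave geometries and harmonic frequencies; in this class one molecule passes through the saddle point. To the electronic barrier is added the change in zero-point energy, the energy that a molecule's vibrations keep even at absolute zero. This step has an electronic barrier of 70.3 kcal/mol; with zero-point energy it stands at 67.9 kcal/mol: a correction of -2.4 kcal/mol. 127 steps counted for the class: a median correction of -3.4 kcal/mol, four in five between -4.2 kcal/mol and -2.8 kcal/mol; this step's correction lies over that range. For a further step of the class: its electronic barrier less 3.4 kcal/mol, margin 0.8 kcal/mol: enough in at least four of five counted steps. Checked on this step itself: 66.9 kcal/mol from the rule, 67.9 kcal/mol from the calculation, a distance of 1.0 kcal/mol, outside the margin.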